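The chloro member: `Cl/[CH:9]=[CH:8]\[CH:5]=[CH:3]/[CH:4]=[CH2:2]>>Cl[C@@H:9]1[CH2:2][CH:4]=[CH:3][CH:5]=[CH:8]1`

The acetyl member: `CC(=O)/[CH:9]=[CH:8]\[CH:5]=[CH:3]/[CH:4]=[CH2:2]>>CC(=O)[C@H:9]1[CH2:2][CH:4]=[CH:3][CH:5]=[CH:8]1`

Taken from left to right as drawn, the one reaction is a 6 pi electrocyclic ring closure and so is the other.

Same in both: the left-hand side is one open chain of six carbons, running C2, C4, C3, C5, C8, C9, with double bonds at C2-C4, C3-C5 and C8-C9, and the right-hand side is a six-membered ring. The ring closes through one new bond, C2-C9, joining the two chain ends. Each of C2-C4, C3-C5 and C8-C9 drops to a single bond, and each of C4-C3 and C5-C8 rises to a double bond. No bond breaks outright. One group changes from member to member: C9 carries a chlorine atom in the chloro member and an acetyl group, bonded through its carbonyl carbon, in the acetyl member. That group sits directly on C9, an atom whose bonds change: at the chain end on the left-hand side, and on the ring carbon between C2 and C8 on the right-hand side.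

The four numbers rest on the structures optimised in the gas phase; the level B3LYP-D3(BJ)/def2-SVP and electronic energy are common to the four reaction energies; for both members the reaction energy is taken between the reactant and the product, each at its lowest located minimum, right-hand side less left-hand side; reaction energies are ranked with their signs, the more negative being the lower, and not ranked at 1.0 kcal/mol or less apart.

The chloro member has a reaction energy of -17.2 kcal/mol in the gas phase, the acetyl member one of -13.1 kcal/mol; the two differ by 4.1 kcal/mol, with the chloro member the lower.

In a conductor-like polarizable continuum model of toluene, -17.7 kcal/mol is computed as the reaction energy of the chloro member, -12.8 kcal/mol as that of the acetyl member; the difference comes to 4.9 kcal/mol, and the lower value belongs to the chloro member.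

Run the acetyl member's reaction forwards and the chloro member's backwards, on paper: the energy of that exchange is the acetyl member's reaction energy less the chloro member's.

Putting the conductor-like model of toluene in place of the gas phase shifts the chloro member's reaction energy by -0.5 kcal/mol and the acetyl member's by +0.3 kcal/mol; the difference between the two changes by 0.8 kcal/mol, from +4.1 kcal/mol to +4.9 kcal/mol.

For 108 pairs from 88 reactions of the class, this change of medium shifts a reaction energy by 0.2 kcal/mol and the difference within a pair by 0.1 kcal/mol, median sizes; in eight pairs out of ten the difference changes by at most 0.3 kcal/mol; 81 pairs can be ranked in the gas phase, and in the conductor-like model of toluene the ranking is unchanged in 77, reversed in none and lost, as too close, in 4; this pair is part of that count.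

For a pair of the class that was not counted, the difference in the gas phase is kept as the estimate in the conductor-like model of toluene, with 0.3 kcal/mol either way covering eight cases out of ten; in 77 of the 81 ranked pairs the lower member stays the same; the 0.1 kcal/mol of a difference compares with 0.2 kcal/mol for a reaction energy on its own: at least double; whether the continuum model is right in itself, these counts do not say.

This pair's own difference changes by 0.8 kcal/mol between the two settings, outside the rule's 0.3 kcal/mol; the ranking is the same both times: the chloro member lies lower in the gas phase and in the conductor-like model of toluene.

How often such an estimate holds was counted on some computed cases of the class; for further cases it may hold less often.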